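Start with the reactant as drawn, and keep the whole labelled reaction in view: `C[N:3]([C:6]#N)[C:8](=O)[N:2](C)C>>C[N:3]=[C:8]=O.C[N:2](C)[C:6]#N`. You have a urea carbonyl, C8, held between two nitrogens. One of them carries two methyl groups; the other carries one methyl group and a cyano group. On the product side the cyano carbon sits on the dimethylamino nitrogen, and the carbonyl carbon has stayed with the methyl-bearing nitrogen. Read off the bonds: N2-C6 forms, N3-C6 breaks, N2-C8 breaks. The four reacting atoms N2, C6, N3 and C8 make up a ring of four atoms at the transition state. One note on the cyanamide and the isocyanate once N2-C8 is gone: at the product end of the path the product molecules lie side by side in one complex.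

The IAO charges on the labelled atoms, at B3LYP-D3(BJ)/def2-SVP, in e, each at the reactant end of the path, at the transition state and at the product end: C6 0.19, 0.17, 0.21; N3 -0.20, -0.32, -0.28; C8 0.48, 0.46, 0.49; N2 -0.18, -0.02, -0.18.

Which atom of the four-atom ring do you look at among these charges? Take N2, the nitrogen of the dimethylamino group, bonded to the carbonyl carbon C8 in the reactant and to the cyano carbon C6 in the product. In the calculation, N2 is more positive at the transition state than at either end of the path: by 0.16 e than at the reactant end, by 0.16 e than at the product end. Now turn to N3, the nitrogen that bears one methyl group and, in the reactant, both the cyano carbon and the carbonyl carbon. Here the computed charges say that among the labelled atoms N3 has become more negative by 0.12 e on the way to the transition state, more than any other.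

The Wiberg bond orders (IAO basis, at B3LYP-D3(BJ)/def2-SVP) of the bonds that change, each at the reactant end of the path, at the transition state and at the product end: N2-C6 0.00, 0.89, 1.22; N3-C6 1.17, 0.38, 0.00; N2-C8 1.20, 0.65, 0.00; N3-C8 0.98, 1.48, 2.06.

The cyano carbon C6 is passed from one nitrogen to the other while the dimethylamino nitrogen lets go of the carbonyl carbon. How evenly do these three bonds of the ring share the change? For N2-C6, N3-C6 and N2-C8, the synchronicity at the transition state is 0.87: it is counted only over the bonds that form or break (N2-C6, N3-C6 and N2-C8), not over those that only change their order, and 1 would mean that all of them have gone through the same share of their change in bond order.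

What remains is the cost of bringing the urea, with its cyano group still on N3, up to the ring of four atoms. For this transfer of the cyano group the calculation gives a barrier in electronic energy above the minimum at the reactant end of the path at ωB97M-V/def2-TZVP//B3LYP-D3(BJ)/def2-SVP in the gas phase that comes to 50.7 kcal/mol.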